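`C/[N:4]=[CH:2]/[CH:9]=[C:7](/c1cccc([N+](=O)[O-])c1)[CH3:5]`

H5-N4 is the bond to be made and H5-C5 the bond to be broken in `C/[N:4]=[CH:2]/[CH:9]=[C:7](/c1cccc([N+](=O)[O-])c1)[CH3:5]>>C[NH:4]/[CH:2]=[CH:9]\[C:7](c1cccc([N+](=O)[O-])c1)=[CH2:5]`. As drawn, from left to right, this step is a [1,5] sigmatropic shift of hydrogen from a methyl group, cis to the imine carbon and facing the lone pair of nitrogen, to the nitrogen of a 1-azadiene, giving a dienamine. The reactant carries a methyl group on N4, and N4 is joined by a double bond to C2. C2 bears one hydrogen and a single bond to C9, and C9, which also bears one hydrogen, is joined by a double bond to C7. C7 has two further substituents: the methyl carbon C5, which holds H5 and two other hydrogens, and a phenyl ring whose nitro group stands meta to the point of attachment. Between C5 and N4 the chain runs through C7, C9 and C2, with H5 at one end and the nitrogen lone pair at the other. Along that chain the drawn double bonds change places: C5-C7 rises to a double bond, C7-C9 drops to a single bond, C9-C2 rises to a double bond, and C2-N4 drops to a single bond. In the product N4 bears the former H5 beside its methyl group and C2, C5 is a terminal methylene carbon with two hydrogens, and the new C9-C2 double bond has N4 and C7 cis across it. Electronic energies in the gas phase, barriers from the reactant at its lowest located minimum; both levels on geometries from B3LYP-D3(BJ)/def2-SVP. 24.2 kcal/mol at B3LYP-D3(BJ)/def2-SVP, 27.4 kcal/mol at ωB97M-V/def2-TZVP: this step's barrier moves by +3.2 kcal/mol between the two. In its class the 193 steps computed alike have a median move of +4.1 kcal/mol; eight of ten of those steps lie between +3.4 kcal/mol and +4.7 kcal/mol: this step lies under the lower end of that span. On a next step computed alike the B3LYP-D3(BJ)/def2-SVP barrier and the class's median together estimate the barrier that ωB97M-V/def2-TZVP would give, allowance 0.7 kcal/mol: eight of ten or more of the steps counted came within the allowance. Taken as it is, this step's barrier at B3LYP-D3(BJ)/def2-SVP misses the one at ωB97M-V/def2-TZVP by 3.2 kcal/mol; adding the median gives 28.3 kcal/mol and leaves 0.9 kcal/mol: outside the allowance. The 193 steps counted include this step.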